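A: Start with what the forecaster could see: the two drawn structures, `O=C[C@@H]1[O:4][CH2:6][CH2:7]1` and `O=C[C@H]([O+:4]=[CH-:6])[CH3:7]`, the list of bonds that change, the method and the medium. No number of the calculation was in view.

B: And the drawn structures say what, exactly?

A: A ring of four atoms holding O4, C6 and C7, with a formyl group on the remaining ring carbon. C7-C6 breaks, C6-H6 breaks, and C7-H6 forms. C7 ends as a methyl group. C6 ends attached to O4 alone, drawn with a formal negative charge beside a formal positive charge on O4. The reacting atoms H6, C6 and C7 make a ring of three at the saddle point.

B: How did the forecaster get from there to a barrier?

A: The forecaster reasoned that two bonds are given up while only one new bond and a partial double bond to oxygen come back. It reasoned that opening the ring and the lone pairs on O4 would help somewhat. The formyl group was expected to contribute nothing useful. A bridging hydrogen between two separating carbons should cost further energy, in the forecaster's view. The barrier was therefore expected to lie beyond thermal reach.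

B: And the look of the transition state?

A: The forecaster argued that a step so costly in energy should have a saddle point resembling the product. C7-C6 was expected to be stretched past normal bonding. H6 was expected to sit already close to C7.

B: Then the geometry. Where do the three atoms stand?

A: The calculation gives 1.31 Å for C7-H6 and 1.29 Å for C6-H6 and 2.10 Å for C7-C6 at the transition state. For reference, the ring starts with a C7-C6 distance of 1.54 Å at the reactant end of the path and a C6-H6 distance of 1.10 Å.

B: How far have the bonds changed by then?

A: One convention to begin with: the charges are IAO charges and the bond orders are of Wiberg's kind, in the IAO basis, at B3LYP-D3(BJ)/def2-SVP. By that count, on average the three forming and breaking bonds stand at 46% of their change in bond order at the transition state. Also, the path has a single stage.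

B: What moves in the imaginary mode?

A: The saddle point has a single imaginary frequency of 1036i cm-1. Within that mode, C7-H6 makes up 60% of the stretching of the three forming and breaking bonds in the imaginary mode, and C7-C6 makes up 3% of the stretching of the three forming and breaking bonds in the imaginary mode.

B: Now the energy. On what footing?

A: For the energies, what follows is electronic energy at M06-2X/def2-TZVP on geometries from B3LYP-D3(BJ)/def2-SVP in the gas phase wherever nothing else is named, with each barrier counted from the minimum at the reactant end of the path. The calculation gives an 87.9 kcal/mol barrier in electronic energy above the minimum at the reactant end of the path at M06-2X/def2-TZVP//B3LYP-D3(BJ)/def2-SVP in the gas phase. The far end of the path lies at a reaction energy of 48.0 kcal/mol in electronic energy between the minima at the two ends of the path at M06-2X/def2-TZVP//B3LYP-D3(BJ)/def2-SVP in the gas phase.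

B: Take the guesses one at a time. The height?

A: On the height, the blind forecast of 72.0 kcal/mol for the barrier in electronic energy above the minimum at the reactant end of the path at M06-2X/def2-TZVP//B3LYP-D3(BJ)/def2-SVP in the gas phase came out 15.9 kcal/mol too low.

B: The place of the saddle point along the path?

A: On that, the blind forecast that the transition state would be late does not hold: the saddle point is central.

B: The bond to the migrating hydrogen?

A: Here the blind forecast of 1.32 Å for C7-H6 at the transition state came out 0.01 Å too long, which counts as a hit.

B: And the opening ring bond?

A: There the forecast of 2.20 Å for C7-C6 came out 0.10 Å too long, which counts as a hit.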